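What does the barrier of this pyrone and alkyne step come to in two kinds of calculation, and what do I allow for on a next step of its kind?

Good question, and the place to begin is what sits on and next to the reacting atoms in `O=c1o[cH:7][c:2](-c2ccccc2)[cH:5][cH:3]1.CO[C:9]#[CH:1]>>CO[C:9]1=[CH:1][C@@H:3]2C(=O)O[C@H:7]1[C:2](c1ccccc1)=[CH:5]2`. As drawn, from left to right, this step is a Diels-Alder reaction of a 2-pyrone with an alkyne.

The pyrone `O=c1[cH:3][cH:5][c:2](-c2ccccc2)[cH:7]o1` is a ring holding a ring oxygen and a carbonyl carbon, and these two are bonded to each other. The other four ring atoms are the labelled carbons. C7 bears a hydrogen and is bonded to the ring oxygen. C3 bears a hydrogen and is bonded to the carbonyl carbon. C2 stands next to C7 and bears the phenyl group. C5 stands between C2 and C3 and bears a hydrogen. Written with localised bonds, the ring has double bonds at C3-C5 and C2-C7, and a single bond at C5-C2. The alkyne `[CH:1]#[C:9]OC` has two labelled carbons: C9 bears the methoxy group, and C1 is the terminal carbon with its hydrogen.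

C3-C1 forms, joining the terminal alkyne carbon to the ring carbon beside the carbonyl carbon. C7-C9 forms, joining the methoxy-bearing carbon to the ring carbon beside the ring oxygen. C3-C5 drops to a single bond, C2-C7 drops to a single bond, C5-C2 rises to a double bond, and C1-C9 drops to a double bond.

The product `CO[C:9]1=[CH:1][C@H:3]2[CH:5]=[C:2](c3ccccc3)[C@@H:7]1OC2=O` is a bridged bicycle. Its bridgeheads are C3 and C7, each bearing a hydrogen, and three bridges link them: the double bond C1-C9 with the methoxy group on C9, the double bond C5-C2 with the phenyl group on C2, and the carbonyl carbon and ring oxygen, still bonded to each other.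

Gas phase, electronic energies, barriers from the separated molecules; the geometries come from B3LYP-D3(BJ)/def2-SVP. Between B3LYP-D3(BJ)/def2-SVP and B3LYP-D3(BJ)/def2-TZVP this step's barrier moves by +3.6 kcal/mol: from 15.9 kcal/mol to 19.5 kcal/mol. The 163 steps of its class computed alike show +3.7 kcal/mol in the median for that change, eight of ten between +2.9 kcal/mol and +4.6 kcal/mol: this step lies inside that span. In eight of ten or more of these steps the class's median, added to the barrier at B3LYP-D3(BJ)/def2-SVP, gave the barrier at B3LYP-D3(BJ)/def2-TZVP to within 0.9 kcal/mol: on a next step of the class computed alike allow for that much. For this step too the sum came within the allowance: 19.6 kcal/mol, 0.1 kcal/mol from its barrier at B3LYP-D3(BJ)/def2-TZVP; with nothing added the two barriers lie 3.6 kcal/mol apart; this step is one of the 163 steps counted.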